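`c12c(O[C@@H](c3ccc(O)cc3)[C@H](c3c(OC[CH:1]=[CH2:5])[c:8]cc(/C=C/C(=O)c4c(O)cc(cc4)O)c3)C2=O)cc(O)cc1O`

What becomes of C1-C8 and C5-C1 in `c12c(O[C@@H](c3ccc(O)cc3)[C@H](c3c(OC[CH:1]=[CH2:5])[c:8]cc(/C=C/C(=O)c4c(O)cc(cc4)O)c3)C2=O)cc(O)cc1O>>c1cc(c(O)cc1O)C(=O)/C=C/c1cc(c2OC[C@H:1]([c:8]2c1)[CH2:5])[C@H]1[C@@H](Oc2c(c(O)cc(O)c2)C1=O)c1ccc(cc1)O`?

C1-C8 forms. C5-C1 falls to a single bond. No bond is drawn as breaking.

Which groups stand at the reacting atoms? C8 is the ring carbon with the unpaired electron, and it is bonded to the ring carbon that bears the ether oxygen. C1 is the inner carbon of the allyl group, bonded to the methylene on that oxygen. C5 is the terminal methylene of the same group. In the product, C5 carries the unpaired electron and C1 is bonded to C8.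

The drawing shows a closure of a five-membered ring by an aryl radical at an allyl group.

What does the transition state look like: how far apart are C1 and C8 there, and how long is C5-C1? The optimised structure has a C1-C8 separation of 2.30 Å in the transition structure and C5-C1 measuring 1.34 Å at the saddle. The structures on either side carry C5-C1 measuring 1.32 Å at the path's start, C5-C1 measuring 1.48 Å at the path's product end and C1-C8 measuring 1.52 Å in the path's last minimum.

How high does the barrier lie, and where does the step finish? For the energies, the scale is gas-phase electronic energy, from the minimum at the start of the path. The neural network potential OrbMol v2 gave geometries and energies. This step has a barrier of 3.1 kcal/mol. Its balance comes to a reaction energy of -32.8 kcal/mol, from start to end of the path. The path was followed from one starting conformer. The potential was built to copy ωB97M-V/def2-TZVPD.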